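`[H]/N=C([CH:1]=[CH2:9])/[CH:8]=[CH:7]/[CH:2]=[O:5]`

Let us trace the ring of atoms in which the bonds change: C1, C9, O5, C2, C7, C8, and back to C1. At the saddle point these reacting atoms form a ring of six. The starting material is `[H]/N=C([CH:1]=[CH2:9])/[CH:8]=[CH:7]/[CH:2]=[O:5]`, an open chain with an imine carbon in the middle. That carbon carries a vinyl group, C1 and C9, on one side, and on the other side an alkene, C8 and C7, that ends in the aldehyde group, C2 and O5.

Now we read the changes off the drawings. C8-C1 forms, and C9-O5 forms. C1-C9 drops to a single bond, C2-O5 drops to a single bond, and C8-C7 drops to a single bond, while C2-C7 rises to a double bond. What we draw at the end is `[H]/N=C1\[CH:1]2[CH2:9][O:5][CH:2]=[CH:7][CH:8]12`. In it C1, C8 and the imine carbon make a ring of three atoms, and the ring that holds the oxygen shares the C8-C1 edge with it.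

The saddle point and the minima on both sides were optimised at B3LYP-D3(BJ)/def2-SVP, and every other level is a single point on those structures. How high is the climb to this saddle point? By how much does that number move when we change the level? And how does the product end of the path answer to the same change?

Before any energy goes on the board we fix our convention: what follows is electronic energy at B3LYP-D3(BJ)/def2-SVP in the gas phase wherever nothing else is named, with each barrier counted from the minimum at the reactant end of the path.

We take the shifts ahead of the barriers, and we begin with the level that carries the same basis set as the geometry's own. The calculation finds that going from B3LYP-D3(BJ)/def2-SVP to B3LYP/def2-SVP//B3LYP-D3(BJ)/def2-SVP, in electronic energy in the gas phase, raises the barrier, counted from the minimum at the reactant end of the path, by 1.7 kcal/mol. Next on the board, going from B3LYP-D3(BJ)/def2-SVP to M06-2X/def2-TZVP//B3LYP-D3(BJ)/def2-SVP, in electronic energy in the gas phase, moves the barrier, counted from the minimum at the reactant end of the path, by 0.1 kcal/mol, which counts as about the same. For the remaining level, going from B3LYP-D3(BJ)/def2-SVP to ωB97M-V/def2-TZVP//B3LYP-D3(BJ)/def2-SVP, in electronic energy in the gas phase, moves the barrier, counted from the minimum at the reactant end of the path, by 0.7 kcal/mol, which counts as about the same.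

Now the barriers themselves, in the same order of levels. As computed, keeping the structures of the saddle point and of the minima on both sides as B3LYP-D3(BJ)/def2-SVP gave them, the barrier in electronic energy above the minimum at the reactant end of the path in the gas phase is 57.8 kcal/mol at B3LYP-D3(BJ)/def2-SVP, 59.4 kcal/mol at B3LYP/def2-SVP, 57.7 kcal/mol at M06-2X/def2-TZVP and 58.4 kcal/mol at ωB97M-V/def2-TZVP.

The product end of the path gets its own corner of the board. The geometry's own level yields a reaction energy of 20.7 kcal/mol in electronic energy between the minima at the two ends of the path at B3LYP-D3(BJ)/def2-SVP in the gas phase. Beside it we write a reaction energy of 21.6 kcal/mol in electronic energy between the minima at the two ends of the path at B3LYP/def2-SVP//B3LYP-D3(BJ)/def2-SVP in the gas phase. Then comes a reaction energy of 14.6 kcal/mol in electronic energy between the minima at the two ends of the path at M06-2X/def2-TZVP//B3LYP-D3(BJ)/def2-SVP in the gas phase. The row closes with a reaction energy of 17.3 kcal/mol in electronic energy between the minima at the two ends of the path at ωB97M-V/def2-TZVP//B3LYP-D3(BJ)/def2-SVP in the gas phase.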